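`O=[C:5]1[CH2:7][CH:4]=[CH:3][C@H:6](c2ccco2)[O:9]1>>O=[C:5]=[O:9].c1coc(/[CH:6]=[CH:3]/[CH:4]=[CH2:7])c1`

`O=[C:5]1[CH2:7][CH:4]=[CH:3][C@H:6](C2CCCC2)[O:9]1>>O=[C:5]=[O:9].C1CCC(/[CH:6]=[CH:3]/[CH:4]=[CH2:7])C1`

As drawn, from left to right, either reaction is a retro-hetero-Diels-Alder loss of carbon dioxide from a 3,6-dihydro-2-pyranone to a diene.

The single change between the two structures is the group on C6: a 2-furyl ring in the 2-furyl member, a cyclopentyl ring in the cyclopentyl member. All other atoms of the two reactants are drawn alike. Each reactant is a six-membered cyclic ester with one oxygen in the ring and one carbon-carbon double bond. Round the ring from the carbonyl carbon C5 stand the methylene carbon C7, the alkene carbons C4 and C3, the stereocentre C6 with its one hydrogen and the varied group, and the ring oxygen O9, which is bonded back to C5. In both reactions two ring bonds break, C7-C5 and C6-O9, and no bond forms between atoms not already bonded. C7-C4 rises to a double bond, and so does C3-C6, while C4-C3 drops to a single bond. O9-C5 also rises to a double bond. The varied group is bonded directly to a reacting atom: C6 is one end of the breaking bond C6-O9. The products are carbon dioxide, built from C5, O9 and the carbonyl oxygen, and a diene with the chain C6, C3, C4, C7, which carries the varied group on C6.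

The kind of energy and the medium stay the same throughout: electronic energy, in the gas phase; a barrier means, for both members, the height above the reactant at its lowest located minimum; no structure is optimised anew for either level: the geometries are those of B3LYP-D3(BJ)/def2-SVP; a gap is called only where it is larger than 1.0 kcal/mol. At B3LYP/def2-SVP, the 2-furyl member has a barrier of 27.2 kcal/mol and the cyclopentyl member one of 35.7 kcal/mol: the 2-furyl member has the lower one, by 8.5 kcal/mol. At B3LYP-D3(BJ)/def2-SVP the barrier is 27.4 kcal/mol for the 2-furyl member and 36.9 kcal/mol for the cyclopentyl member: the two lie 9.5 kcal/mol apart, and the 2-furyl member has the lower barrier. The 2-furyl member's barrier moves by +0.2 kcal/mol from B3LYP/def2-SVP to B3LYP-D3(BJ)/def2-SVP, the cyclopentyl member's by +1.2 kcal/mol; the gap between the two, counted as the cyclopentyl member's barrier less the 2-furyl member's, changes from +8.5 kcal/mol to +9.5 kcal/mol, by 1.0 kcal/mol. Across 387 counted pairs of 306 reactions in this class, the same change of level moves a barrier by 0.9 kcal/mol in the median and a pair's gap by 0.4 kcal/mol, sizes without sign; eight of ten gaps move by 1.0 kcal/mol or less; where the gap is called at B3LYP/def2-SVP, in 253 pairs, the order holds at B3LYP-D3(BJ)/def2-SVP in 236, turns in none and is too close to call in 17; this pair is among those counted. Turning to a further pair of the class, the estimate of the gap at B3LYP-D3(BJ)/def2-SVP is the gap at B3LYP/def2-SVP, to within 1.0 kcal/mol in eight cases of ten; a single barrier is another matter: its median move, 0.9 kcal/mol, is at least twice the gap's, 0.4 kcal/mol; none of these numbers says how accurate either level is. With 1.0 kcal/mol, the move of this pair's gap lies within the 1.0 kcal/mol that eight of ten keep; the order of the two holds, with the 2-furyl member the lower at B3LYP/def2-SVP as at B3LYP-D3(BJ)/def2-SVP.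

How often such an estimate holds was counted on some computed cases of the class; for further cases it may hold less often.

The barriers are better taken from ωB97M-V/def2-TZVP, which on the same geometries gives 35.4 kcal/mol for the 2-furyl member and 42.5 kcal/mol for the cyclopentyl member.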